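`C/[CH:8]=[CH:3]\[CH2:4][SiH3:2]`

Three hydrogens sit on Si2, and its fourth bond goes to the methylene carbon C4. Next along the chain comes C3, with one hydrogen, doubly bonded to C8, which carries one hydrogen and a methyl group; that methyl group and C4 are drawn on the same side of the double bond. The reaction as drawn is `C/[CH:8]=[CH:3]\[CH2:4][SiH3:2]>>C[C@@H:8]([CH:3]=[CH2:4])[SiH3:2]`. The reactant is an open-chain alkene with its silyl group on the carbon next to the double bond, and the product is an isomer of it. The silyl group moves from one end of the three-carbon unit to the other: in the same step, Si2-C8 forms and Si2-C4 breaks. C3-C8 drops to a single bond, and C4-C3 rises to a double bond. In the product, C8 is a stereocentre that bears the silyl group, the methyl group, one hydrogen and a vinyl group made of C3 and C4.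

33 reactions that we have computed ourselves make up a card (a summary in numbers, counted over reactions of one class) of this reaction's class: each is, as drawn, a 1,3-silyl shift of an allylsilane; these reactions all start from an (E)- or (Z)-3-substituted allylsilane with three hydrogens on silicon, an (E)-3-substituted allyldimethylsilane, or an (E)-crotylsilane with two hydrogens and an aryl or tert-butyl group on silicon. At ωB97M-V/def2-TZVP//B3LYP-D3(BJ)/def2-SVP in the gas phase, all energies are electronic; a barrier counts from the minimum at the reactant end of the path. 47.1 kcal/mol is the card's median barrier, and 45.4 kcal/mol to 49.9 kcal/mol holds eight of ten of its barriers. The card's test on itself: each member is left out in turn and given the median of the others; the mean absolute error is 1.8 kcal/mol, and 76% of the estimates lie within two kcal/mol. Without this reaction in the count the card's median, its estimate, is 47.0 kcal/mol. The calculation on this reaction itself puts the barrier at 49.9 kcal/mol. Among the card's barriers this one lies at the upper edge of the span that holds eight of ten, within 0.1 kcal/mol of that end. The estimate missed by 2.9 kcal/mol, too low; that is larger than the card's mean error of 1.8 kcal/mol. At the saddle point, in eight of ten of the card's reactions Si2-C8 measures between 2.29 Å and 2.40 Å; the card's estimate is 2.36 Å, the calculated length 2.36 Å; in eight of ten of the card's reactions Si2-C4 measures between 2.33 Å and 2.49 Å; the card's estimate is 2.39 Å, the calculated length 2.37 Å.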